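Look at what is drawn here: `C/[CH:3]=[CH:7]\[O:6][B:4](C)C.C[CH:8]=[O:2]>>C[C@@H:3]([CH:7]=[O:6])[C@@H:8](C)[O:2][B:4](C)C`. Which groups sit on the reacting atoms? C3 carries a methyl group and stands double-bonded to C7, and C7 carries the oxygen O6. O6 is bonded to B4, and B4 bears two methyl groups. On the other partner, C8 carries a methyl group and is double-bonded to O2. Which bonds must change? C3-C8 forms, B4-O2 forms and O6-B4 breaks. In the drawn product C3-C7 drops to a single bond, O2-C8 drops to a single bond and C7-O6 rises to a double bond.

The step drawn here, read from left to right, is an aldol addition of a boron enolate to an aldehyde over a ring of six in which boron passes from the enolate's oxygen to the aldehyde's.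

The reacting atoms form a ring of six, and at the saddle point they lie roughly as in the chair form of cyclohexane.

Before any number, what would you expect? The forecaster reasoned that the lone pair on O2 would coordinate to the electrophilic boron and activate the carbonyl carbon. It expected O6 to release boron easily as boron took up O2. The forecaster concluded that a rearrangement with no charge separation and with boron never losing coordination should have a low barrier. It judged that trading an enol double bond for a new carbon-carbon single bond and a carbonyl should clearly release energy, with one boron-oxygen bond merely exchanged for an equivalent one.

Now the climb itself. The level is ωB97M-V/def2-TZVP//B3LYP-D3(BJ)/def2-SVP in the gas phase and the energies are given in electronic energy, unless something else is named; a barrier is counted from the separated molecules. The calculation gives a 9.4 kcal/mol barrier in electronic energy above the separated molecules at ωB97M-V/def2-TZVP//B3LYP-D3(BJ)/def2-SVP in the gas phase. The blind forecast of 7.0 kcal/mol for the barrier in electronic energy above the separated molecules at ωB97M-V/def2-TZVP//B3LYP-D3(BJ)/def2-SVP in the gas phase was 2.4 kcal/mol too low.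

But which number do you mean when you say "the barrier"? With zero-point energy you reach a 12.1 kcal/mol barrier in electronic energy with zero-point energy above the separated molecules at ωB97M-V/def2-TZVP//B3LYP-D3(BJ)/def2-SVP in the gas phase. In enthalpy you read a 10.6 kcal/mol barrier in enthalpy above the separated molecules at ωB97M-V/def2-TZVP//B3LYP-D3(BJ)/def2-SVP in the gas phase. What happens in free energy? Going from electronic energy to free energy (harmonic, 1 atm) at B3LYP-D3(BJ)/def2-SVP in the gas phase raises the barrier, counted from the separated molecules, by 17.5 kcal/mol. Your barrier is now a 26.9 kcal/mol barrier in free energy (harmonic, 1 atm) above the separated molecules at ωB97M-V/def2-TZVP//B3LYP-D3(BJ)/def2-SVP in the gas phase.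

What about the soft vibrations? The treatment of low modes after Grimme places each vibration's entropy between that of a harmonic oscillator and that of a free rotor, the closer to the rotor the softer the vibration, while zero-point energy and enthalpy stay harmonic. With that treatment you get a 26.4 kcal/mol barrier in free energy (low modes after Grimme, 1 atm) above the separated molecules at ωB97M-V/def2-TZVP//B3LYP-D3(BJ)/def2-SVP in the gas phase.

Now the standard state. The harmonic route lands on a 25.0 kcal/mol barrier in free energy (harmonic, 1 M) above the separated molecules at ωB97M-V/def2-TZVP//B3LYP-D3(BJ)/def2-SVP in the gas phase. The route after Grimme lands on a 24.5 kcal/mol barrier in free energy (low modes after Grimme, 1 M) above the separated molecules at ωB97M-V/def2-TZVP//B3LYP-D3(BJ)/def2-SVP in the gas phase.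

Where does the step lead? You find a reaction energy of -23.8 kcal/mol in electronic energy between the separate, relaxed molecules of the two sides at ωB97M-V/def2-TZVP//B3LYP-D3(BJ)/def2-SVP in the gas phase. The blind forecast of -20.0 kcal/mol for the reaction energy in electronic energy between the separate, relaxed molecules of the two sides at ωB97M-V/def2-TZVP//B3LYP-D3(BJ)/def2-SVP in the gas phase was 3.8 kcal/mol too high. Next comes a reaction energy of -14.5 kcal/mol in electronic energy between the minima at the two ends of the path at ωB97M-V/def2-TZVP//B3LYP-D3(BJ)/def2-SVP in the gas phase. Last comes a reaction energy of -13.8 kcal/mol in electronic energy between the minima at the two ends of the path at B3LYP-D3(BJ)/def2-SVP in the gas phase.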